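Groups at the reacting atoms in `COC(=O)C[C:9]#[N+:4][S-:8].COC(=O)[CH:1]=[CH2:3]>>COC(=O)C[C:9]1=[N:4][S:8][CH2:3][C@H:1]1C(=O)OC`: on the alkene, C1 carries a methyl ester group and C3 is an unsubstituted methylene end; on the other partner, C9 carries a methylene group that leads to a second methyl ester group.

The step drawn here, read from left to right, is a 1,3-dipolar cycloaddition of a nitrile sulfide to an alkene.

Left side, the nitrile sulfide `COC(=O)C[C:9]#[N+:4][S-:8]`: C9 is triple-bonded to N4, N4 has a formal plus charge, and N4 is bonded to S8, which has a formal minus charge. Left side, the alkene `[CH2:3]=[CH:1]C(=O)OC`: C1 and C3 are joined by a double bond, C1 holds one hydrogen and C3 holds two. Right side, one neutral molecule: a five-membered ring running C9, N4, S8, C3, C1 and back to C9. Two bonds are new. C9-C1 joins the carbon end of the nitrile sulfide to the ester-bearing alkene carbon, and S8-C3 joins the sulfur to the methylene end. No bond is gone outright as drawn. C1-C3 drops to a single bond. C9-N4 goes from triple to double, and the formal charges on N4 and S8 are gone. C1 is now a stereocentre, drawn with a defined configuration, with a hydrogen, the ester group, C3 and C9 around it.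

All energies are electronic energies in the gas phase; the geometries come from B3LYP-D3(BJ)/def2-SVP and stay the same at both levels; each reaction energy is taken between the separate, relaxed molecules of the two sides. At M06-2X/def2-TZVP this step's reaction energy is -48.7 kcal/mol; at ωB97M-V/def2-TZVP it is -54.3 kcal/mol, a shift of -5.6 kcal/mol. Within the class, over 792 counted steps, the shift has its median at -6.0 kcal/mol; -6.6 kcal/mol to -5.3 kcal/mol holds eight of ten; this step, one of those counted, lies inside that span. On a further step of the class, the reaction energy at ωB97M-V/def2-TZVP is estimated as the one at M06-2X/def2-TZVP less 6.0 kcal/mol, allowing 0.7 kcal/mol (how far that span reaches from its median); what the margin covers is the shift's spread among the counted steps, not the error of either level. This step by the rule: -48.7 kcal/mol less 6.0 kcal/mol comes to -54.7 kcal/mol; the calculation at ωB97M-V/def2-TZVP has -54.3 kcal/mol, a gap of 0.4 kcal/mol, inside the margin.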